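Question: how far along its path does the saddle point of this step lie, and where does that place the step among the steps of its class?

The answer starts from what the reacting atoms carry in the reaction as drawn, `[CH:1]#[N+:6][CH2-:8].C1COC([C:2]#[N:3])O1>>C1COC([C:2]2=[N:3][CH2:8][N:6]=[CH:1]2)O1`. In `[CH:1]#[N+:6][CH2-:8]`, C1 bears one hydrogen and C8 is a methylene end with two hydrogens; neither carbon carries any other group. N6 stands between them, joined to C1 by a triple bond and to C8 by a single bond. N6 bears a formal positive charge and C8 a formal negative charge. In `C1COC([C:2]#[N:3])O1`, the cyano group consists of C2 and N3. N3 is the end of the chain and bears no group. C2 carries the only group other than hydrogen found on any reacting atom: a ring carbon that bears one hydrogen and stands between two oxygens. That group is a saturated five-membered ring of three carbons and two oxygens, with a two-carbon bridge linking the oxygens.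

As drawn, from left to right, this step is a 1,3-dipolar cycloaddition of a nitrile ylide to a nitrile.

The ylide supplies C1, N6 and C8, and the nitrile supplies C2 and N3. Two bonds form: C1-C2 joins the carbon with one hydrogen to the cyano carbon, and C8-N3 joins the methylene end to the cyano nitrogen. No bond breaks. C2-N3, a triple bond in the nitrile, and C1-N6, a triple bond in the ylide, each drop to a double bond in the product `C1COC([C:2]2=[N:3][CH2:8][N:6]=[CH:1]2)O1`. That product is neutral as drawn, with no formal charge left on N6 or C8. It contains a new five-membered ring of three carbons and two nitrogens. Going round this ring from C1, one meets N6, C8, N3 and C2, and C2 is bonded back to C1. C8 now stands between two nitrogens and still bears its two hydrogens, C1 keeps its hydrogen, and C2 keeps its oxygen-bearing ring, none of whose bonds is among those that change. How far have C1-C2 and C8-N3 come at the saddle point, and how does that stand beside the reaction energy?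

At B3LYP-D3(BJ)/def2-SVP in the gas phase: electronic energies, counted from the complex of the two partners; a bond's progress is the share made of its change in Wiberg bond order between the path's two ends. 8.8 kcal/mol up to the saddle point, -57.3 kcal/mol from end to end of the path. The saddle point has C1-C2 at 2.17 Å (bond order 0.30) and C8-N3 at 2.48 Å (bond order 0.20). The 32 steps of its class, computed alike, have a median of 23% for how far the two forming bonds have come at the saddle point, and eight of ten lie between 18% and 24%; here it is 23% on the mean: this step lies at that median. Cut in two at their median reaction energy, -57.0 kcal/mol, these steps part so: the more downhill half has its saddle points at a median of 22%, the other half at 24%: in this class the bonds have come less far at the saddle points of the more downhill steps; this step is of the more downhill half. Its class beside two others computed alike, in the order of their median reaction energies; each gives that median and the median of how far the bonds have come at the saddle points: this step's class, 32 steps: -57.0 kcal/mol, 23%; a Claisen-type [3,3]-sigmatropic rearrangement of an allyl vinyl or allyl aryl ether, sulfide or amine, 2,132 steps: -16.3 kcal/mol, 44%; a 1,5-shift of an acyl group between the two oxygens of an enol ester of a 1,3-dicarbonyl compound, 183 steps: +0.3 kcal/mol, 50%. In this step's class the bonds have come within 5 points of the class's median in eight of ten or more of the steps: so much to allow for on a next step of the class; less far the more downhill that next step is.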